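Take the step `Clc1ccc(-c2cc[c:4]([N+:1]#[C-:2])cc2)cc1>>Clc1ccc(-c2cc[c:4]([C:2]#[N:1])cc2)cc1` and you have two bonds to deal with: C4-C2 forms and C4-N1 breaks. The step drawn here, read from left to right, is a rearrangement of an isocyanide to a nitrile. Now read the left side with me. C4 is a ring carbon, and its ring is joined to a second ring that carries the chlorine. On the left, C4 holds N1, which bears a formal plus charge, and N1 is triple-bonded to C2, which bears a formal minus charge. On the right, C4 holds C2, C2 is triple-bonded to N1, and the formal charges are gone. So what has moved? The ring carbon has changed partners inside one two-atom group: N1 and C2 stay joined on both sides, and the group ends up attached through its other end.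

That leaves two things open. How high is the barrier for this step? And when you say "the barrier", which number do you mean, given that one saddle point can be quoted as several different numbers, all of them correct?

Start with the convention: unless something else is named, an energy here is an electronic energy at ωB97M-V/def2-TZVP on geometries from B3LYP-D3(BJ)/def2-SVP in the gas phase, and a barrier is counted from the reactant at its lowest located minimum. For this saddle point, the calculation finds a barrier of 37.2 kcal/mol in electronic energy above the reactant at its lowest located minimum at ωB97M-V/def2-TZVP//B3LYP-D3(BJ)/def2-SVP in the gas phase.

Is that the one number you can give? Let the level of theory vary. Keeping the structures of the saddle point and of the minima on both sides as B3LYP-D3(BJ)/def2-SVP gave them, the barrier in electronic energy above the reactant at its lowest located minimum in the gas phase is 42.0 kcal/mol at B3LYP-D3(BJ)/def2-SVP, 37.4 kcal/mol at M06-2X/6-311+G(d,p), 42.1 kcal/mol at ωB97X-D/def2-SVP, 39.0 kcal/mol at ωB97X-D/def2-TZVP and 37.2 kcal/mol at ωB97M-V/def2-TZVP.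

You now have a row of values, so compare them with the entry for the level that supplied the geometries. Take them one at a time. What does the first comparison give? Going from B3LYP-D3(BJ)/def2-SVP to ωB97X-D/def2-SVP//B3LYP-D3(BJ)/def2-SVP, in electronic energy in the gas phase, moves the barrier, counted from the reactant at its lowest located minimum, by 0.1 kcal/mol, which counts as about the same. And the next? Going from B3LYP-D3(BJ)/def2-SVP to ωB97X-D/def2-TZVP//B3LYP-D3(BJ)/def2-SVP, in electronic energy in the gas phase, lowers the barrier, counted from the reactant at its lowest located minimum, by 3.0 kcal/mol. And one more? Going from B3LYP-D3(BJ)/def2-SVP to M06-2X/6-311+G(d,p)//B3LYP-D3(BJ)/def2-SVP, in electronic energy in the gas phase, lowers the barrier, counted from the reactant at its lowest located minimum, by 4.5 kcal/mol.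

Final question: where does the step lead? It leads to `N#Cc1ccc(-c2ccc(Cl)cc2)cc1`, and for that end of the path the calculation arrives at a reaction energy in electronic energy between the minima at the two ends of the path at B3LYP-D3(BJ)/def2-SVP in the gas phase that comes to -19.3 kcal/mol. The same pair of structures carries a second figure, a reaction energy in electronic energy between the minima at the two ends of the path at ωB97M-V/def2-TZVP//B3LYP-D3(BJ)/def2-SVP in the gas phase that comes to -19.8 kcal/mol.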